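The five-membered ring of `C[c:8]1[n:4][n:7][n:9](-c2cccnc2)[n:6]1` holds one carbon and four nitrogens, in the sequence C8, N4, N7, N9, N6. C8 carries a methyl group. N9 carries a pyridine ring, joined through a ring carbon with one further carbon between it and the pyridine nitrogen. N4, N7 and N6 carry no group, and N6 stands between the two substituted atoms, while N4 and N7 form an adjacent pair on the opposite side of the ring. The whole step as drawn is `C[c:8]1[n:4][n:7][n:9](-c2cccnc2)[n:6]1>>C[C:8]#[N+:6][N-:9]c1cccnc1.[N:4]#[N:7]`. As drawn, from left to right, this step is a loss of dinitrogen from a 2,5-disubstituted tetrazole to a nitrile imine.

Two bonds of the ring break: C8-N4 and N9-N7. They lie on either side of the pair N4 and N7, which leaves the ring as a unit and appears as the free molecule `[N:4]#[N:7]`, where N7-N4 is drawn as a triple bond and neither atom bears a substituent. The other fragment, `C[C:8]#[N+:6][N-:9]c1cccnc1`, is an open chain. In it, C8-N6 is drawn as a triple bond, with the methyl group still on C8. N6 bears a formal positive charge and remains attached to N9, which bears a formal negative charge and the pyridine ring. The two formal charges cancel, and this fragment is neutral overall. The methyl group and the pyridine ring have no part in the bond changes as drawn, and every change lies within the tetrazole ring.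

Both barriers are electronic energies in the gas phase, counted from the minimum at the reactant end of the path, on geometries from B3LYP-D3(BJ)/def2-SVP. Between M06-2X/def2-TZVP and ωB97M-V/def2-TZVP this step's barrier moves by +1.4 kcal/mol: from 44.1 kcal/mol to 45.5 kcal/mol. The 55 steps of its class computed alike show +1.3 kcal/mol in the median for that change, eight of ten between +1.0 kcal/mol and +1.5 kcal/mol: this step lies inside that span. Add the class's median to a barrier at M06-2X/def2-TZVP: in eight of ten or more of these steps the sum lay within 0.3 kcal/mol of the barrier at ωB97M-V/def2-TZVP; on a next step of the class allow for as much. For this step the sum is 45.4 kcal/mol and the barrier at ωB97M-V/def2-TZVP 45.5 kcal/mol: 0.1 kcal/mol apart, within the allowance; with nothing added the two barriers lie 1.4 kcal/mol apart; this step is itself among the 55 steps counted.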